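Start with what sits around the reacting atoms in `C/[N:4]=[C:6](\C)[O:5][C:9](=O)C(F)F>>C[N:4]([C:6](C)=[O:5])[C:9](=O)C(F)F`. On the left, N4 carries a methyl group and a double bond to C6. C6 carries a second methyl group and a single bond to O5. O5 links C6 to C9, and C9 is a carbonyl carbon that also bears a difluoromethyl group. The step drawn here, read from left to right, is a Mumm rearrangement.

What kind of step do you have in front of you? One neutral open-chain molecule goes in and one comes out, with no formal charges on either side. Nothing is added and nothing is lost, so both sides hold the same atoms.

Which atoms take part? Four carry labels: N4, C6, O5 and C9. The two methyl groups, the difluoromethyl group and the carbonyl oxygen on C9 keep their neighbours from left to right.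

How many bonds are made and broken? One of each: N4-C9 forms and O5-C9 breaks. Two further bonds change their order: C6-O5 rises to a double bond, and C6-N4 drops to a single bond. You can read this as C9 leaving O5 and taking up a place on N4.

What is new in the product? N4 now bears three carbons: its methyl carbon, C6 and C9. O5 is now the carbonyl oxygen of C6, so N4 carries an acetyl group and a difluoroacetyl group.

On geometries from B3LYP-D3(BJ)/def2-SVP throughout: electronic energies in the gas phase, with barriers from the reactant at its lowest located minimum. Between B3LYP-D3(BJ)/def2-SVP and B3LYP-D3(BJ)/def2-TZVP this step's barrier moves by +2.3 kcal/mol: from 11.9 kcal/mol to 14.2 kcal/mol. The 110 steps of its class computed alike show -0.1 kcal/mol in the median for that change, eight of ten between -0.6 kcal/mol and +0.5 kcal/mol: this step lies over the upper end of that span. The class's median move, -0.1 kcal/mol, is small: what counts on a next step of this class computed alike is the allowance: the barrier at B3LYP-D3(BJ)/def2-SVP with the median added came within 0.6 kcal/mol of the barrier at B3LYP-D3(BJ)/def2-TZVP in eight of ten or more of these steps. On this step itself 11.9 kcal/mol with the median added gives 11.8 kcal/mol, 2.4 kcal/mol from the 14.2 kcal/mol at B3LYP-D3(BJ)/def2-TZVP: outside that allowance; with nothing added the two barriers lie 2.3 kcal/mol apart; this step is itself among the 110 steps counted.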